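The ring of atoms in which the bonds change at the saddle point has six members, and the reaction as drawn names them: `C/[CH:7]=[CH:6]/[CH:1]=[CH:9]/Cl.FC[CH:4]=[O:3]>>C[C@H:7]1[CH:6]=[CH:1][C@@H:9](Cl)[C@H:4](CF)[O:3]1`.

Read along the chain of the first reactant: C7 carries a methyl group and is double-bonded to C6, C6 is singly bonded to C1, and C1 is double-bonded to C9, which carries the chlorine. The second reactant has a double bond between C4 and O3, with a fluoromethyl group on C4. Two bonds form, C9-C4 and C7-O3. C1-C6 rises to a double bond, while C9-C1, C6-C7 and C4-O3 each drop to a single bond. In the drawn product a ring closes through C7, C6, C1, C9, C4 and O3. The step drawn here, read from left to right, is a hetero-Diels-Alder reaction of a diene with a heterodienophile. The transition state is exo.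

The saddle point and the minima on both sides were optimised at B3LYP-D3(BJ)/def2-SVP in the gas phase, and each further level in this account is a single point on those geometries. How high is the barrier at each level? What reaction energy does each level assign? And how far does each single point lie from the geometry's own level?

Unless something else is named, barriers are counted from the separated molecules and given in electronic energy, in the gas phase, at B3LYP-D3(BJ)/def2-SVP. The account opens with a barrier of 14.1 kcal/mol at B3LYP-D3(BJ)/def2-SVP in the gas phase, in electronic energy, above the separated molecules. The first single point yields a barrier of 19.1 kcal/mol at M06-2X/6-311+G(d,p)//B3LYP-D3(BJ)/def2-SVP in the gas phase, in electronic energy, above the separated molecules. A change of basis set alone brings a barrier of 21.3 kcal/mol at M06-2X/def2-TZVP//B3LYP-D3(BJ)/def2-SVP in the gas phase, in electronic energy, above the separated molecules. Turning to another functional, the calculation arrives at a barrier of 17.5 kcal/mol at PBE0-D3(BJ)/def2-TZVP//B3LYP-D3(BJ)/def2-SVP in the gas phase, in electronic energy, above the separated molecules. The last of the series returns a barrier of 21.0 kcal/mol at ωB97M-V/def2-TZVP//B3LYP-D3(BJ)/def2-SVP in the gas phase, in electronic energy, above the separated molecules.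

Now the reaction energies. The geometry's own level assigns the step a -29.9 kcal/mol reaction energy at B3LYP-D3(BJ)/def2-SVP in the gas phase, in electronic energy, between the separate, relaxed molecules of the two sides. The first single point assigns it a -32.5 kcal/mol reaction energy at M06-2X/6-311+G(d,p)//B3LYP-D3(BJ)/def2-SVP in the gas phase, in electronic energy, between the separate, relaxed molecules of the two sides. With the change of basis set, the step has a -30.4 kcal/mol reaction energy at M06-2X/def2-TZVP//B3LYP-D3(BJ)/def2-SVP in the gas phase, in electronic energy, between the separate, relaxed molecules of the two sides. The third single point gives it a -31.3 kcal/mol reaction energy at PBE0-D3(BJ)/def2-TZVP//B3LYP-D3(BJ)/def2-SVP in the gas phase, in electronic energy, between the separate, relaxed molecules of the two sides. The fourth gives it a -30.7 kcal/mol reaction energy at ωB97M-V/def2-TZVP//B3LYP-D3(BJ)/def2-SVP in the gas phase, in electronic energy, between the separate, relaxed molecules of the two sides.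

What remains is the distance of each barrier from the one at the geometry's own level, taken in the same order. For the first single point, set against B3LYP-D3(BJ)/def2-SVP, M06-2X/6-311+G(d,p)//B3LYP-D3(BJ)/def2-SVP raises the barrier, counted from the separated molecules, by 5.0 kcal/mol; both barriers are in electronic energy in the gas phase. With the change of basis set, set against B3LYP-D3(BJ)/def2-SVP, M06-2X/def2-TZVP//B3LYP-D3(BJ)/def2-SVP raises the barrier, counted from the separated molecules, by 7.2 kcal/mol; both barriers are in electronic energy in the gas phase. For the third single point, set against B3LYP-D3(BJ)/def2-SVP, PBE0-D3(BJ)/def2-TZVP//B3LYP-D3(BJ)/def2-SVP raises the barrier, counted from the separated molecules, by 3.4 kcal/mol; both barriers are in electronic energy in the gas phase. And for the fourth, set against B3LYP-D3(BJ)/def2-SVP, ωB97M-V/def2-TZVP//B3LYP-D3(BJ)/def2-SVP raises the barrier, counted from the separated molecules, by 6.9 kcal/mol; both barriers are in electronic energy in the gas phase.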